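Question: in the step `C[C:12]1=[CH:6][CH:7]=[C:4](C(F)(F)F)[CH2:13][CH2:5]1.C[C:11]#[C:10]C>>C[c:12]1[cH:6][cH:7][c:4](C(F)(F)F)[cH:13][cH:5]1.C/[CH:11]=[CH:10]\C`, which bonds change, what sits at the reacting atoms, and what barrier does the calculation assign to the step?

The step drawn here, read from left to right, is a transfer of two hydrogens from a cyclohexadiene to an alkyne, drawn as one step.

H13-C11 and H5-C10 have to be made, and H13-C13 and C5-H5 have to be broken. The cyclohexadiene `C[C:12]1=[CH:6][CH:7]=[C:4](C(F)(F)F)[CH2:13][CH2:5]1` is a six-membered ring of C12, C6, C7, C4, C13 and C5, with double bonds C12-C6 and C7-C4 joined through C6-C7. C13 and C5 are neighbouring methylene carbons, each bearing two hydrogens: H13 is one of those on C13, and H5 is one of those on C5. C13 is bonded to C4, which carries the trifluoromethyl group, and C5 is bonded to C12, which carries a methyl group. C4 and C12 are separated by C6 and C7 on one side of the ring and by C13 and C5 on the other, and C6 and C7 each bear one hydrogen. The alkyne `C[C:11]#[C:10]C` has the triple bond C11-C10, and each of these two carbons carries one methyl group and no hydrogen. The ring of `C[c:12]1[cH:6][cH:7][c:4](C(F)(F)F)[cH:13][cH:5]1` is a benzene ring, in which C13 and C5 each bear one hydrogen. There, C13-C5, C13-C4, C5-C12 and C6-C7 gain double-bond character, and C12-C6 and C7-C4 drop from the double bonds of the diene to ring bonds of the same kind. C11-C10 drops to a double bond in `C/[CH:11]=[CH:10]\C`, where C11 bears the former H13, C10 bears the former H5, and the two methyl groups stand cis.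

The class here is one where two molecules meet at the saddle point; the barriers stand above the separated molecules, and B3LYP-D3(BJ)/def2-SVP supplied energies, geometries and harmonic frequencies, for ideal gases at 298.15 K, 1 atm each. To reach a free energy of activation the electronic barrier is corrected for zero-point energy, for thermal enthalpy and, through minus the temperature times its change, for entropy. A correction of +9.6 kcal/mol leads from this step's barrier of 24.5 kcal/mol in electronic energy to 34.1 kcal/mol in free energy. Taken alone the entropy term amounts to +12.9 kcal/mol; joining two freely moving molecules into one unit at the saddle point trades translation and rotation for vibration. The class is counted over 46 steps: their median correction is +7.6 kcal/mol, and four in five of them fall between +7.1 kcal/mol and +9.1 kcal/mol; the step told here lies over that range. The rule to carry over: electronic barrier plus 7.6 kcal/mol gives the barrier in free energy, within 1.5 kcal/mol for at least four in five counted steps. This step's own sum, 32.1 kcal/mol, misses the computed 34.1 kcal/mol by 2.0 kcal/mol: outside the margin. This step's electronic barrier is better taken from ωB97M-V/def2-TZVP, which on the same geometries gives 36.0 kcal/mol.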